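`C/[CH:3]=[S+:1]/[O-:7].C[C:2]#[C:8]c1ccoc1>>C[C@@H:3]1[S:1][O:7][C:2](C)=[C:8]1c1ccoc1`

`N#CC/[CH:3]=[S+:1]/[O-:7].C[C:2]#[C:8]c1ccoc1>>C[C:2]1=[C:8](c2ccoc2)[C@@H:3](CC#N)[S:1][O:7]1`

The two reactions drawn here belong to one class: read from left to right, each is a 1,3-dipolar cycloaddition of a sulfine (a thiocarbonyl oxide) to an alkyne.

The alkyne is the same in the methyl member and the cyanomethyl member: C2 carries a methyl group, C8 carries a furan ring, and C2 and C8 are joined by the triple bond. The other partner in each is a sulfine, in which C3 is double-bonded to S1 and S1 carries O7, drawn with a positive charge on sulfur and a negative charge on oxygen. The bond changes are also the same in both. C3-C8 forms and O7-C2 forms, and no bond breaks as drawn. C3-S1 drops to a single bond, and C8-C2 is drawn as a double bond in the product. The one group that changes sits directly on C3, an atom that gains a bond: a methyl group in the methyl member, and a cyanomethyl group, a methylene carrying a cyano group, in the cyanomethyl member. Each product has a ring of five atoms, running C3, S1, O7, C2, C8. The furan ring stays on C8 and the methyl group stays on C2, while C3 keeps its hydrogen and the group that was varied.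

Both levels use one set of geometries, optimised at B3LYP-D3(BJ)/def2-SVP; the barriers are given in electronic energy, in the gas phase; two barriers that lie 1.0 kcal/mol or less apart count as too close to call; either member's barrier starts from the separated molecules. At B3LYP-D3(BJ)/def2-SVP, the methyl member has a barrier of 11.5 kcal/mol and the cyanomethyl member one of 9.5 kcal/mol, a gap of 2.0 kcal/mol with the cyanomethyl member as the lower. For the methyl member the barrier at B3LYP-D3(BJ)/def2-TZVP is 19.2 kcal/mol, for the cyanomethyl member it is 16.9 kcal/mol, a gap of 2.3 kcal/mol with the cyanomethyl member as the lower. With the change of level the methyl member's barrier moves by +7.7 kcal/mol and the cyanomethyl member's by +7.4 kcal/mol; the cyanomethyl member's barrier less the methyl member's makes a gap of -2.0 kcal/mol before the change and of -2.3 kcal/mol after, a move of 0.3 kcal/mol. Taking the counted pairs of the class together, 562 pairs of 457 reactions, by size, the median move is 8.1 kcal/mol for a barrier and 0.6 kcal/mol for a gap, and eight gaps of ten move by 1.0 kcal/mol or less; the order that is called at B3LYP-D3(BJ)/def2-SVP, in 276 pairs, stands at B3LYP-D3(BJ)/def2-TZVP in 217, is turned round in none and is too close to call in 59; this pair is one of those counted. For a further pair of this class, the estimate of the gap at B3LYP-D3(BJ)/def2-TZVP is the gap at B3LYP-D3(BJ)/def2-SVP, to within 1.0 kcal/mol in eight cases of ten; against a gap's 0.6 kcal/mol, a barrier's own median move is 8.1 kcal/mol: twice as much or more; how true either level is lies outside these numbers. Worked on this pair: a move of 0.3 kcal/mol, within the allowance of 1.0 kcal/mol; the order of the two holds, with the cyanomethyl member the lower at B3LYP-D3(BJ)/def2-SVP as at B3LYP-D3(BJ)/def2-TZVP.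

How often such an estimate holds was counted on some computed cases of the class; for further cases it may hold less often.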